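At the reactant end of the path no bond has started to change, and the two partners are still the molecules on the left of `C/[N+:6]([CH2-:9])=[CH:8]/C#N.CCO[C:5]#[CH:4]>>CCO[C:5]1=[CH:4][C@H:8](C#N)[N:6](C)[CH2:9]1`. The step drawn here, read from left to right, is a 1,3-dipolar cycloaddition of an azomethine ylide to an alkyne.

The ylide is `C/[N+:6]([CH2-:9])=[CH:8]/C#N`. Its centre is N6, which carries a formal plus charge and three groups: a methyl group, the methylene end C9, and C8, to which N6 is doubly bonded. C9 carries the formal minus charge and two hydrogens. C8 carries one hydrogen and a cyano group. The two carbon ends of the ylide thus differ as drawn: one bears hydrogens alone, the other bears the cyano group.

The alkyne is `CCO[C:5]#[CH:4]`, with a triple bond between C4 and C5. C4 is the terminal carbon and holds one hydrogen. C5 holds the oxygen of an ethoxy group. This partner, too, has two different ends: one bears a hydrogen, the other an oxygen.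

On the right stands `CCO[C:5]1=[CH:4][C@H:8](C#N)[N:6](C)[CH2:9]1`. Following the labels around it, C5, C4, C8, N6 and C9 make up a five-membered ring. Two bonds form. C8-C4 is the new bond between the cyano-bearing carbon of the ylide and the terminal carbon of the alkyne. C9-C5 is the new bond between the methylene end of the ylide and the ethoxy-bearing carbon of the alkyne. No bond breaks. C4-C5, triple on the left, is drawn double on the right, still with the ethoxy group on C5 and the hydrogen on C4. N6 is drawn neutral in the product, with three single bonds, to the methyl group, C8 and C9, and neither formal charge remains. C8 now has four different neighbours, namely its hydrogen, the cyano group, N6 and C4, and the drawing gives it a defined configuration. C9 stands in the ring as a methylene group between N6 and C5.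

Energies are electronic, at B3LYP-D3(BJ)/def2-SVP in the gas phase, counted from the complex of the two partners; how far a bond has come means the share made of its change in Wiberg bond order between the path's two ends. 7.6 kcal/mol is the barrier, -75.2 kcal/mol the reaction energy. The saddle point in numbers: C8-C4 2.66 Å (bond order 0.17) and C9-C5 2.28 Å (bond order 0.25). 21%: so far, on the mean, the two forming bonds have come at the saddle point; over 123 steps of the class, computed alike, the median is 21%, and the middle eight tenths run from 15% to 23%: this step lies inside that span. Halved at the median of their reaction energies, -67.2 kcal/mol, these steps show a median of 19% at the saddle points of the more downhill half and of 22% in the other half: in this class the bonds have come less far at the saddle points of the more downhill steps; this step is of the more downhill half. Its class beside two others computed alike, in the order of their median reaction energies; each gives that median and the median of how far the bonds have come at the saddle points: this step's own class, 123 steps: -67.2 kcal/mol, 21%; 66 steps of the kind a transfer of two hydrogens from formic acid to a carbonyl group, drawn as one step: -17.7 kcal/mol, 42%; 32 steps of the kind a [2+2] cycloreversion of a cyclobutanone to a ketene and an alkene: +22.7 kcal/mol, 52%. On a next step of this step's class allow for 6 points to either side of the class's median: eight of ten or more of its steps lie within that; less far the more downhill that next step is.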